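A forecaster looking at this step has the structures, the bonds that change, the level and the medium to go on, and every number of the calculation is hidden from it. The reaction as drawn is `C=[C:9]([CH:1]=O)[C:2]1=[C:4](O)C1>>C=[C:9]=[C:2]1C[C:4]1(O)[CH:1]=O`. On the left, C2 and C4 are the two alkene carbons of a three-membered ring whose third atom is a methylene carbon. C4 bears a hydroxyl group. C2 bears the exocyclic carbon C9, which carries the formyl carbon C1 and a double bond to a methylene end. On the right, C1 sits on C4 beside the hydroxyl group, and C9 stands between the methylene end and C2 in two cumulated double bonds. The ring is still three-membered. The C4-C1 bond forms and the C9-C1 bond breaks. Meanwhile C2-C9 rises to a double bond and C4-C2 drops to a single bond.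

The forecaster reasoned that this would be a shift of the formyl carbon C1 across three carbons, from C9 over C2 to C4. A concerted shift of a carbon group across a pi system should be awkward in the simplest orbital picture. An acyl group was thought to be among the better migrating groups for such a shift. The forecaster argued that the carbonyl carbon could bond loosely to both termini at once. The carbonyl oxygen should stabilise the charge separation that develops. The hydroxyl group on C4 was thought to push electron density toward the site of the new bond, and that push was expected to lower the barrier somewhat, but the premise is probably mistaken, since an enol hydroxyl enriches the far alkene carbon, here C2, rather than C4. The forecaster judged the ring alkene on the left and the allene on the right to be costly structures, and it concluded that the net driving force would be small. The transition state should then sit near the middle of the path. The forecaster pictured C1 bridging C9 and C4 almost symmetrically. Both partial bonds should be long, and the breaking bond should be slightly shorter than the forming one. The forecaster concluded that the hydroxyl group and the relief in the ring would soften the cost of a concerted acyl shift, and it put a figure on the barrier from there.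

Unless something else is named, an energy here is an electronic energy at M06-2X/def2-TZVP on geometries from B3LYP-D3(BJ)/def2-SVP in the gas phase, and a barrier is counted from the minimum at the reactant end of the path. In the calculation, the path has a single stage. The energy balance of the shift comes out as a reaction energy in electronic energy between the minima at the two ends of the path at M06-2X/def2-TZVP//B3LYP-D3(BJ)/def2-SVP in the gas phase that comes to 2.4 kcal/mol. For the climb itself the calculation gives a barrier in electronic energy above the minimum at the reactant end of the path at M06-2X/def2-TZVP//B3LYP-D3(BJ)/def2-SVP in the gas phase that comes to 66.9 kcal/mol. The blind forecast of 32.0 kcal/mol for the barrier in electronic energy above the minimum at the reactant end of the path at M06-2X/def2-TZVP//B3LYP-D3(BJ)/def2-SVP in the gas phase lies 34.9 kcal/mol under the calculated value.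

The geometry comes next. The new bond ends at C4-C1 measuring 1.50 Å at the product end of the path, and the optimised path passes through C4-C1 measuring 1.94 Å at the transition state. The forecast of 2.15 Å for C4-C1 is 0.21 Å longer than the calculated value. The other bond at C1 shows C9-C1 measuring 1.49 Å at the reactant end of the path and C9-C1 measuring 1.90 Å at the transition state. The forecast of 2.05 Å for C9-C1 is 0.15 Å longer than the calculated value and counts as a hit. C4-C1 at the transition state, 1.94 Å, is longer than C9-C1, 1.90 Å.

Charges are IAO charges and bond orders are Wiberg bond orders in the IAO basis, at B3LYP-D3(BJ)/def2-SVP. The migrating carbon shows a charge of 0.25 e on C1 at the reactant end of the path and a charge of 0.23 e on C1 at the transition state. The carbon it leaves shows a charge of -0.04 e on C9 at the reactant end of the path and a charge of -0.04 e on C9 at the transition state. The two bonds to C1 stand at a C4-C1 bond order of 0.43 and a C9-C1 bond order of 0.46. Within the carbon frame the computed values are a C2-C9 bond order of 1.31 and a C4-C2 bond order of 1.16. How far have the two bonds to C1 come? C4-C1 has made 44% of its change in bond order, and C9-C1 has made 55% of its change in bond order. The two forming and breaking bonds have made 49% of their change in bond order on average, with a synchronicity of 0.88 at the transition state. The blind forecast that the transition state would be central holds: the transition state is central.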